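The exam question: for the step `CS[C:4](=[S:9])[O:1][CH2:2]/[CH:8]=[CH:6]/C1CCCC1>>CS[C:4]([S:9][C@@H:6](C1CCCC1)[CH:8]=[CH2:2])=[O:1]`, where does the transition state lie on the path, and how do the bonds change along it?

The answer starts from the structures. In the reactant `CS[C:4](=[S:9])[O:1][CH2:2]/[CH:8]=[CH:6]/C1CCCC1`, C4 carries a methylthio group, the doubly bonded S9 and the singly bonded O1. O1 is joined to the methylene carbon C2, C2 is joined to C8, and C8 is joined by a double bond to C6, which bears a cyclopentyl ring, a ring of five carbons. In the product `CS[C:4]([S:9][C@@H:6](C1CCCC1)[CH:8]=[CH2:2])=[O:1]`, C4 keeps its methylthio group, and S9 is now joined to C6. In the product C6 bears four different groups: hydrogen, the ring, C8 and S9. C2 is now a methylene end, doubly bonded to C8. The three-carbon chain C2, C8, C6 is attached through C2 to O1 on the left and through C6 to S9 on the right, so the chain is turned end for end.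

S9-C6 forms and O1-C2 breaks. C4-O1 rises to a double bond, S9-C4 drops to a single bond, C2-C8 rises to a double bond, and C8-C6 drops to a single bond. The step drawn here, read from left to right, is a [3,3] rearrangement of an O-allylic thiono compound to the S-allylic thiolo compound, drawn as one step.

Unless the sentence names something else, read every energy as electronic energy at B3LYP-D3(BJ)/def2-SVP in the gas phase and every barrier as measured from the minimum at the reactant end of the path. Throughout, charges are IAO charges and bond orders are Wiberg bond orders in the IAO basis. Along the path the bonds change in one stage.

Take S9-C6 and O1-C2 on the climb: once 3% of the stretch of the path in which the bonds change lies behind, the electronic energy at B3LYP-D3(BJ)/def2-SVP in the gas phase has come to 14.1 kcal/mol above the minimum at the reactant end of the path; S9-C6 measures 2.83 Å (bond order 0.05), O1-C2 measures 1.52 Å (0.81).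

Where on the path does the transition state lie? The transition state comes at 34% of the stretch of the path in which the bonds change. Early or late is judged here by the bond orders: on average the two forming and breaking bonds have come 44% of their way at the transition state (early under 40%, late over 60%), which makes it central; the place on the way, in per cent of the stretch, is a second measure.

Back to S9-C6 and O1-C2 at the saddle point: once 34% of the stretch of the path in which the bonds change lies behind, the electronic energy at B3LYP-D3(BJ)/def2-SVP in the gas phase has come to 23.8 kcal/mol above the minimum at the reactant end of the path; S9-C6 measures 2.66 Å (bond order 0.27), O1-C2 measures 1.99 Å (0.35). The calculation gives a barrier of 23.8 kcal/mol in electronic energy above the minimum at the reactant end of the path at B3LYP-D3(BJ)/def2-SVP in the gas phase. Beside it stands a barrier of 29.4 kcal/mol in electronic energy above the minimum at the reactant end of the path at ωB97M-V/def2-TZVP//B3LYP-D3(BJ)/def2-SVP in the gas phase.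

The atoms O1, C2, C8, C6, S9 and C4 make up the ring of six atoms in which the bonds form and break, and at the saddle point they lie roughly as in the boat form of cyclohexane.

At 34% of the stretch of the path in which the bonds change, the path is not yet at its end: the energy there lies 32.9 kcal/mol above the minimum at the product end of the path. The step has a reaction energy that comes to -9.1 kcal/mol in electronic energy between the minima at the two ends of the path at B3LYP-D3(BJ)/def2-SVP in the gas phase.

Do S9-C6 and O1-C2 change together or one after the other? Along the path S9-C6 lags behind O1-C2. Which of the two has come further at the transition state? At the transition state, S9-C6 is less advanced than O1-C2. How far along the stretch does each bond reach its midpoint? O1-C2 is half changed at 28% of the stretch of the path in which the bonds change, and S9-C6 is half changed at 51% of that stretch.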